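Given the step `Fc1cccc([CH2:1][C:3](=[O:4])[N-:7][Cl:9])c1>>Fc1cccc([CH2:1][N:7]=[C:3]=[O:4])c1.[Cl-:9]`, the forecaster thought that the loss of chloride and the shift of C1 should happen in one concerted event.

The step drawn here, read from left to right, is a Hofmann rearrangement of an N-haloamide anion to an isocyanate and a halide ion.

What does the drawing itself fix? N7 bears the formal negative charge and is bonded to both Cl9 and the carbonyl carbon C3. C1 is the methylene carbon between C3 and the fluorinated benzene ring. C1-C3 breaks, N7-Cl9 breaks and C1-N7 forms, while O4 stays on C3. That much anyone can read.

What should the transition state look like? The forecaster reasoned that the negative charge on N7 should push electrons into the nitrogen-chlorine bond. It expected the loss of chloride to run somewhat ahead of the migration. N7-Cl9 should then be strongly stretched at the transition state. C1-C3 should be only partly broken, with C1 starting to bridge toward N7. The forecaster guessed a figure for each of these two lengths. Breaking and making should both be under way at that point, with neither complete. The forecaster concluded that the transition state should be central. For the barrier the forecaster reasoned from the good leaving group and the concerted anionic course.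

What does a test of these ideas require? Every energy needs its terms. Energies are given in free energy (low modes after Grimme, 1 atm) at ωB97M-V/def2-TZVP//B3LYP-D3(BJ)/ma-def2-SVP (with p functions on hydrogen) in a conductor-like polarizable continuum model of water, unless something else is named, and a barrier is counted from the minimum at the reactant end of the path; the geometries were optimised in that medium too.

How high is the climb? The calculation arrives at a barrier of 19.9 kcal/mol in free energy (low modes after Grimme, 1 atm) above the minimum at the reactant end of the path at ωB97M-V/def2-TZVP//B3LYP-D3(BJ)/ma-def2-SVP (with p functions on hydrogen) in a conductor-like polarizable continuum model of water. The blind forecast of 20.0 kcal/mol for the barrier in free energy (low modes after Grimme, 1 atm) above the minimum at the reactant end of the path at ωB97M-V/def2-TZVP//B3LYP-D3(BJ)/ma-def2-SVP (with p functions on hydrogen) in a conductor-like polarizable continuum model of water lies 0.1 kcal/mol over the calculated value and counts as a hit.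

What lies at the far end of the step? Next comes a -37.2 kcal/mol reaction energy in free energy (low modes after Grimme, 1 atm) between the minima at the two ends of the path at ωB97M-V/def2-TZVP//B3LYP-D3(BJ)/ma-def2-SVP (with p functions on hydrogen) in a conductor-like polarizable continuum model of water. And how many stages lie between the two ends? The path runs in one stage.

Energies say nothing directly about geometry, so the lengths have to be asked for one bond at a time. What does the bond between the methylene carbon and the carbonyl carbon measure? The path opens with C1-C3 measuring 1.55 Å at the reactant end of the path and comes to C1-C3 measuring 1.76 Å at the transition state. The forecast of 1.95 Å for C1-C3 is 0.19 Å longer than the calculated value.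

The bond to the leaving chlorine needs the same two readings. The calculation sets N7-Cl9 measuring 1.82 Å at the reactant end of the path beside N7-Cl9 measuring 2.44 Å at the transition state. The forecast of 2.25 Å for N7-Cl9 is 0.19 Å shorter than the calculated value.

A third bond is at stake, the new one from the methylene carbon to nitrogen. Its two readings are C1-N7 measuring 2.12 Å and C1-N7 measuring 1.45 Å at the product end of the path.

Lengths alone leave a question open, and a second measure has to stand beside them. The charges are IAO charges and the bond orders are of Wiberg's kind, in the IAO basis, at B3LYP-D3(BJ)/ma-def2-SVP (with p functions on hydrogen).

What happens to the atoms of the bond to chlorine? They come with Cl9 with a charge of -0.14 e at the reactant end of the path and N7 with a charge of -0.54 e. Next stand Cl9 with a charge of -0.72 e at the transition state and N7 with a charge of -0.34 e.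

What of the bonds around the carbonyl carbon, which are drawn as neither forming nor breaking? Here the calculation has C3-N7 with a bond order of 1.74 and O4-C3 with a bond order of 1.61.

How far has each of the three drawn changes come? N7-Cl9 stands at 66% of its change in bond order, while C1-C3 stands at 40% of its change in bond order. For the new bond, C1-N7 stands at 24% of its change in bond order. The three forming and breaking bonds have made 43% of their change in bond order on average, and the step has a synchronicity of 0.74 at the transition state.

Where along the path does that put the transition state? The blind forecast that the transition state would be central holds: the transition state is central.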